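Start with what sits on the reacting atoms in the drawing: `COC(=O)[C:5]#[N+:1][N-:9]C.N#C[C:7]#[CH:2]>>COC(=O)[c:5]1[n:1][n:9](C)[c:7](C#N)[cH:2]1`. The step drawn here, read from left to right, is a 1,3-dipolar cycloaddition of a nitrile imine to an alkyne.

The nitrile imine is a chain of three reacting atoms, C5, N1 and N9. C5 carries the methyl ester group, attached through the carbonyl carbon, and has a triple bond to N1. N1 is the central atom of the chain: it bears the formal plus charge and no substituent, and a single bond joins it to N9. N9 bears the formal minus charge and a methyl group. So one end of the chain is a carbon with an ester on it, and the other end is a nitrogen with a methyl on it.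

The other molecule is cyanoacetylene, a terminal alkyne. C2 carries a hydrogen, C7 carries the cyano group, and a triple bond joins C2 and C7.

Two bonds form: C5-C2 and N9-C7. This pairing joins the ester-bearing carbon to the hydrogen-bearing carbon, and the methyl-bearing nitrogen to the cyano-bearing carbon. At the transition state, the five reacting atoms C5, N1, N9, C7 and C2 make up a ring. C5-N1 and C2-C7 are triple bonds in the reactants and ring bonds in the product.

What is new in the product is the five-membered pyrazole ring, with the ester on C5, the hydrogen on C2, the cyano group on C7, the methyl on N9, and N1 bare.

The geometries come from B3LYP-D3(BJ)/def2-SVP; the barriers, electronic energies in the gas phase, count from the complex of the two partners. The barriers here count from the complex to which the two molecules first bind: at B3LYP-D3(BJ)/def2-SVP it lies 6.2 kcal/mol below them, and from them the barrier would read -1.1 kcal/mol, a negative number. The depth of the complex is no sharp number here: in a double-zeta basis close partners borrow each other's basis functions, and that lowers both the complex and the transition state by a few kcal/mol against the separated molecules. This step's barrier is 5.1 kcal/mol at B3LYP-D3(BJ)/def2-SVP and 7.9 kcal/mol at ωB97M-V/def2-TZVP: it moves by +2.8 kcal/mol. The class's own record, 153 steps computed alike: a median move of +1.8 kcal/mol, eight of ten from +0.7 kcal/mol to +2.9 kcal/mol: this step lies inside that span. Add the class's median to a barrier at B3LYP-D3(BJ)/def2-SVP: in eight of ten or more of these steps the sum lay within 1.1 kcal/mol of the barrier at ωB97M-V/def2-TZVP; on a next step of the class allow for as much. For this step the sum is 6.9 kcal/mol and the barrier at ωB97M-V/def2-TZVP 7.9 kcal/mol: 1.0 kcal/mol apart, within the allowance; without the median added the miss is 2.8 kcal/mol; this step is one of the 153 steps counted.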